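Student: How high is the barrier for turning the cyano group on this aziridine carbon around, and how close did a guess made from the drawings alone come?

Let us begin with what the forecaster could see. It had the reactant `C[C@@H]1N(C)[C@@H:1]1[C:6]#[N:3]` and the product `C[C@@H]1N(C)[C@@H:1]1[N+:3]#[C-:6]`, the list of bonds that change, and the method to be used. It saw none of the energies, lengths or bond orders that the calculation gives.

The drawings say this much. C1 is a carbon of a three-membered ring that also holds a nitrogen bearing a methyl group and a second carbon bearing a methyl group. In the reactant C1 carries the cyano group through C6, and C6 is triply bonded to N3. In the product the same group hangs on C1 through N3, with a formal positive charge on N3 and a formal negative charge on C6. So C1-C6 breaks and C1-N3 forms. C1, C6 and N3 make up a ring of three atoms at the transition state.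

Now the forecast. The forecaster pictured the cyano group swinging round and lying side-on to C1. It reasoned that such an arrangement would behave like a tight ion pair, so that anything stabilising positive charge on C1 should bring the barrier down. The forecaster argued that the lone pair of the ring nitrogen could feed into C1. It thought that the pyramidal geometry at that nitrogen would weaken this help. On the barrier it therefore expected a value somewhat below that of a simple alkyl case. For the geometry, the forecaster expected both contacts to C1 to be stretched beyond ordinary single bonds. It guessed that C1-N3 would be the longer of the two, since in the forecaster's view the nitrogen end would bind as the group rotates about its middle. The forecaster assumed that the two ends of the reaction would lie close in energy, so it expected a central transition state.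

Next, the geometry from the calculation. In the reactant it gives C1-C6 at 1.45 Å at the reactant end of the path, and in the product C1-N3 at 1.40 Å at the product end of the path. The saddle point shows 1.83 Å for C1-N3 and 1.76 Å for C1-C6 at the transition state. As for the course of the path, the path runs in one stage.

To ask how far each bond has changed we need a convention: by bond order is meant the Wiberg bond order in the IAO basis, by charge the IAO charge, at B3LYP-D3(BJ)/def2-SVP. With it, the calculation finds a bond order of 0.55 for C1-C6 at the transition state and a bond order of 0.42 for C1-N3. In terms of progress, C1-C6 stands at 49% of its change in bond order, and C1-N3 stands at 40% of its change in bond order. Furthermore, on average the two forming and breaking bonds stand at 45% of their change in bond order. The calculation also assigns a synchronicity of 0.89 at the transition state.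

The ion-pair idea turns on charges. On the migrating group's carbon the calculation puts 0.13 e on C6 at the reactant end of the path, and then -0.10 e on C6 at the transition state. For the ring carbon it gives -0.08 e on C1 at the reactant end of the path, and then 0.06 e on C1 at the transition state.

Now we can turn to the energies, and again a convention comes before them: energies are given in electronic energy at ωB97M-V/def2-TZVP//B3LYP-D3(BJ)/def2-SVP in the gas phase, unless something else is named, and a barrier is counted from the minimum at the reactant end of the path. The calculation gives a barrier of 57.9 kcal/mol in electronic energy above the minimum at the reactant end of the path at ωB97M-V/def2-TZVP//B3LYP-D3(BJ)/def2-SVP in the gas phase. For the whole step it gives a reaction energy of 19.2 kcal/mol in electronic energy between the minima at the two ends of the path at ωB97M-V/def2-TZVP//B3LYP-D3(BJ)/def2-SVP in the gas phase. At this level the step is more uphill than the forecaster assumed when it put the two ends close in energy. You may ask whether the choice of functional matters for the climb: the same saddle point gives a barrier in electronic energy above the minimum at the reactant end of the path in the gas phase of 61.8 kcal/mol at B3LYP-D3(BJ)/def2-SVP, 58.5 kcal/mol at M06-2X/def2-TZVP and 57.9 kcal/mol at ωB97M-V/def2-TZVP.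

That leaves the verdicts, guess by guess. On the height of the climb, the blind forecast of 41.0 kcal/mol for the barrier in electronic energy above the minimum at the reactant end of the path at ωB97M-V/def2-TZVP//B3LYP-D3(BJ)/def2-SVP in the gas phase came out 16.9 kcal/mol too low. On the forming bond, the blind forecast of 2.05 Å for C1-N3 at the transition state came out 0.22 Å too long. On the breaking bond, the forecast of 1.95 Å for C1-C6 came out 0.19 Å too long. On the place of the saddle point along the path, the blind forecast that the transition state would be central holds: this is a central transition state.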